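Let us start with the bonds, and you can follow them on the labelled reaction `CO[C:1]1=[CH:2][CH:9]=[CH:3]C1.N#C[C:5]#[CH:7]>>CO[C@@:1]12C[C@@H:3]([CH:9]=[CH:2]1)[CH:7]=[C:5]2C#N`. C1-C5 forms and C3-C7 forms. Those are the two new bonds, and nothing in the drawing breaks outright. What else has to change? C1-C2 drops to a single bond, C9-C3 drops to a single bond, and C2-C9 rises to a double bond. C5-C7, drawn triple in the alkyne, is drawn double in the product.

Now look at who carries what. In `CO[C:1]1=[CH:2][CH:9]=[CH:3]C1` the methoxy group stands on C1. C3 bears a hydrogen. In `N#C[C:5]#[CH:7]` the cyano group stands on C5, and C7 is the end with the hydrogen. You can read the pairing off the product `CO[C@@:1]12C[C@@H:3]([CH:9]=[CH:2]1)[CH:7]=[C:5]2C#N`: the carbon with the methoxy group is joined to the carbon with the cyano group, and the two carbons that bear hydrogen are joined to each other.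

How many atoms take part? At the saddle point the reacting atoms C1, C2, C9, C3, C7 and C5 form a ring of six atoms.

Here is what is open. How high is the barrier of this step? And how does the answer depend on the level that is asked? You need a convention before any energy is named, and it is this: the level is B3LYP-D3(BJ)/def2-SVP in the gas phase and the energies are given in electronic energy, unless something else is named; a barrier is counted from the separated molecules. The saddle point and the minima on both sides were optimised at that level, and every other level is a single point on those geometries.

Take the barriers in turn. For the geometry's own level the calculation finds a barrier in electronic energy above the separated molecules at B3LYP-D3(BJ)/def2-SVP in the gas phase that comes to 5.5 kcal/mol. With the other basis set you get a barrier in electronic energy above the separated molecules at B3LYP-D3(BJ)/def2-TZVP//B3LYP-D3(BJ)/def2-SVP in the gas phase that comes to 8.5 kcal/mol. Next on our list is a barrier in electronic energy above the separated molecules at PBE0-D3(BJ)/def2-SVP//B3LYP-D3(BJ)/def2-SVP in the gas phase that comes to 3.3 kcal/mol. Then comes a barrier in electronic energy above the separated molecules at M06-2X/def2-TZVP//B3LYP-D3(BJ)/def2-SVP in the gas phase that comes to 12.6 kcal/mol. The remaining level yields a barrier in electronic energy above the separated molecules at ωB97M-V/def2-TZVP//B3LYP-D3(BJ)/def2-SVP in the gas phase that comes to 13.3 kcal/mol.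

What about the reaction energy? The geometry's own level has a reaction energy of -34.4 kcal/mol in electronic energy between the separate, relaxed molecules of the two sides at B3LYP-D3(BJ)/def2-SVP in the gas phase. Beside it stands a reaction energy of -28.8 kcal/mol in electronic energy between the separate, relaxed molecules of the two sides at B3LYP-D3(BJ)/def2-TZVP//B3LYP-D3(BJ)/def2-SVP in the gas phase. You then meet a reaction energy of -44.4 kcal/mol in electronic energy between the separate, relaxed molecules of the two sides at PBE0-D3(BJ)/def2-SVP//B3LYP-D3(BJ)/def2-SVP in the gas phase. After that there is a reaction energy of -32.6 kcal/mol in electronic energy between the separate, relaxed molecules of the two sides at M06-2X/def2-TZVP//B3LYP-D3(BJ)/def2-SVP in the gas phase. The list closes with a reaction energy of -37.1 kcal/mol in electronic energy between the separate, relaxed molecules of the two sides at ωB97M-V/def2-TZVP//B3LYP-D3(BJ)/def2-SVP in the gas phase.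

Now the shifts of the barrier, in the same order of levels. Set against B3LYP-D3(BJ)/def2-SVP, B3LYP-D3(BJ)/def2-TZVP//B3LYP-D3(BJ)/def2-SVP raises the barrier, counted from the separated molecules, by 3.0 kcal/mol, both in electronic energy in the gas phase. Set against B3LYP-D3(BJ)/def2-SVP, PBE0-D3(BJ)/def2-SVP//B3LYP-D3(BJ)/def2-SVP lowers the barrier, counted from the separated molecules, by 2.1 kcal/mol, both in electronic energy in the gas phase. Set against B3LYP-D3(BJ)/def2-SVP, M06-2X/def2-TZVP//B3LYP-D3(BJ)/def2-SVP raises the barrier, counted from the separated molecules, by 7.1 kcal/mol, both in electronic energy in the gas phase. Set against B3LYP-D3(BJ)/def2-SVP, ωB97M-V/def2-TZVP//B3LYP-D3(BJ)/def2-SVP raises the barrier, counted from the separated molecules, by 7.9 kcal/mol, both in electronic energy in the gas phase.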